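In `CC(=O)c1ccc([C:1]2=[CH:3][CH2:5]N(C)[CH2:9]2)cc1>>CC(=O)c1ccc(-[c:1]2[cH:3][cH:5]n(C)[cH:9]2)cc1.[H][H]`, C1 carries a benzene ring with an acetyl group para to the point of attachment, and the ring nitrogen, bonded to both C5 and C9, carries a methyl group. As drawn, from left to right, this step is a loss of dihydrogen from a five-membered ring (a 1,4-elimination across the ring).

The reactant `CC(=O)c1ccc([C:1]2=[CH:3][CH2:5]N(C)[CH2:9]2)cc1` is a dihydropyrrole: its five-membered ring runs through C1, C3, C5, the nitrogen and C9, and its one ring double bond is C3-C1. C1 bears the aryl group and no hydrogen, while C3 bears one hydrogen. C5 and C9 are the two methylene carbons of the ring, each with two hydrogens, and each stands between the nitrogen and one end of the double bond: C5 is joined to C3, and C9 is joined to C1. The two methylene carbons are different as drawn: C9 has the aryl-bearing carbon as its neighbour, and C5 has the hydrogen-bearing C3.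

One hydrogen of each pair is named here after its carbon, H5 on C5 and H9 on C9. The bonds H5-C5 and C9-H9 break, and H5-H9 forms, joining two hydrogens that stand on different ring carbons in the reactant. The five ring atoms stay bonded in the same sequence, and the benzene ring, the acetyl group and the methyl group appear in the same form on both sides. Within the ring, three bonds change their order as drawn. C5-C3 rises to a double bond. C1-C9 rises to a double bond. C3-C1 drops to a single bond. What is new in `CC(=O)c1ccc(-[c:1]2[cH:3][cH:5]n(C)[cH:9]2)cc1` is a pyrrole ring, in which C5 and C9 each bear one hydrogen, and H5 and H9 leave as dihydrogen, `[H][H]`.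

In this class one molecule passes through the saddle point; level, geometries and harmonic frequencies: B3LYP-D3(BJ)/def2-SVP; an ideal gas, 298.15 K, 1 atm; barriers count from the reactant at its lowest located minimum. The Gibbs free energy of activation is the electronic barrier plus the changes in zero-point energy and thermal enthalpy, plus the entropy term, which is minus the temperature times the change in entropy. 45.6 kcal/mol in electronic energy, 41.6 kcal/mol in free energy: a correction of -4.0 kcal/mol. 159 reactions counted for the class: a median correction of -4.1 kcal/mol, four in five between -4.8 kcal/mol and -3.7 kcal/mol; here it lies inside that range. Taking 4.1 kcal/mol off the electronic barrier of each of these reactions gave the one in free energy to within 0.7 kcal/mol in at least four cases in five: the margin to keep. What the median correction gives here, 41.5 kcal/mol, misses the computed 41.6 kcal/mol by 0.1 kcal/mol: inside the margin.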